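`[CH2:10]=[CH2:5].C1CCC([C:7](=[O:6])[O:9][OH:2])C1>>[CH2:10]1[CH2:5][O:2]1.C1CCC([C:7]([OH:6])=[O:9])C1`

`C[CH:5]=[CH2:10].C1CCC([C:7](=[O:6])[O:9][OH:2])C1>>C[C@@H:5]1[CH2:10][O:2]1.C1CCC([C:7]([OH:6])=[O:9])C1`

As drawn, from left to right, either reaction is an epoxidation of an alkene by a peracid (the Prilezhaev reaction).

The single change between the two structures is the group on C5: a hydrogen atom in the hydrogen member, a methyl group in the methyl member. The alkene is ethene in the hydrogen member and propene in the methyl member, with C5 and C10 as its doubly bonded carbons. C10 is a methylene end in both. The methyl group stands directly on C5, an atom that gains a bond in the reaction. The oxidant in both members is the same peracid: a cyclopentane ring carrying the carbonyl carbon C7, which holds O6 by a double bond and the peroxy chain of O9, O2 and H2 by a single bond to O9. In both reactions C10-O2 forms, C5-O2 forms, O2-O9 breaks, O2-H2 breaks and H2-O6 forms. C10-C5 drops to a single bond, C7-O6 drops to a single bond and O9-C7 rises to a double bond. The hydrogen member yields oxirane, a three-membered ring of two carbons and one oxygen. The methyl member yields methyloxirane, with the methyl group on C5. Both members also yield cyclopentanecarboxylic acid, in which C7 carries O9 as its carbonyl oxygen and O6 as its hydroxyl oxygen, with the former H2 on O6.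

Gaps of 1.0 kcal/mol or less are left uncalled; each structure is the one optimised at B3LYP-D3(BJ)/def2-SVP, whatever the level of its energy; electronic energy and the gas phase apply to every barrier here; the zero of both barriers is the separated molecules.

At B3LYP-D3(BJ)/def2-SVP one finds a barrier of 16.0 kcal/mol for the hydrogen member and of 13.2 kcal/mol for the methyl member; the methyl member's is the lower by 2.8 kcal/mol.

At ωB97M-V/def2-TZVP, the hydrogen member has a barrier of 26.8 kcal/mol and the methyl member one of 24.4 kcal/mol; the gap is 2.4 kcal/mol, and the lower barrier is the methyl member's.

With the change of level the hydrogen member's barrier moves by +10.8 kcal/mol and the methyl member's by +11.2 kcal/mol; the gap, the methyl member's barrier less the hydrogen member's, goes from -2.8 kcal/mol to -2.4 kcal/mol: a move of 0.4 kcal/mol.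

Across 474 counted pairs of 397 reactions in this class, the same change of level moves a barrier by 11.5 kcal/mol in the median and a pair's gap by 0.7 kcal/mol, sizes without sign; eight of ten gaps move by 1.3 kcal/mol or less; taken over the 354 pairs whose gap is called at B3LYP-D3(BJ)/def2-SVP: the same order at ωB97M-V/def2-TZVP in 334, the other order in 2, too close to call in 18; the class's count takes in this pair too.

With a further pair of the class in view, carry the gap over from B3LYP-D3(BJ)/def2-SVP to ωB97M-V/def2-TZVP unchanged and allow 1.3 kcal/mol, which covers eight cases of ten; against a gap's 0.7 kcal/mol, a barrier's own median move is 11.5 kcal/mol: twice as much or more; what is counted is what the change of level does to a pair's gap, not the error of either level.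

Here the gap moves by 0.4 kcal/mol, which is within the allowance of 1.3 kcal/mol; the order of the two holds, with the methyl member the lower at B3LYP-D3(BJ)/def2-SVP as at ωB97M-V/def2-TZVP.

How often such an estimate holds was counted on some computed cases of the class; for further cases it may hold less often.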